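Student: Can you walk me along this reaction, starting from the structures and ending with how high it climbs?

Tutor: Gladly. We begin with the drawing: `CS[C:8](=[S:7])[O:3][c:6]1ccc(-c2ccncc2)cc1>>CS[C:8]([S:7][c:6]1ccc(-c2ccncc2)cc1)=[O:3]`. One molecule stands on each side, made of the same atoms.

Read the left side atom by atom. C8 is the central carbon. It carries three things: a sulfur that bears a methyl group, a double bond to S7, and a single bond to O3. O3 in turn is joined to C6, a carbon of a benzene ring. Opposite C6 on that six-membered ring sits a pyridine ring, attached through the carbon across from its nitrogen.

Now the right side. The methyl-bearing sulfur is still on C8, and the two rings are still joined to each other. The pyridine ring is untouched in the drawing, and its nitrogen gains no new partner. C6 keeps its place in the benzene ring on both sides. Its partner outside the ring differs: oxygen on the left, sulfur on the right. So C6-S7 forms and C6-O3 breaks. Around them, as drawn, O3-C8 rises to a double bond and C8-S7 drops to a single bond. The chain O3, C8, S7 is the same on both sides, and C6 is bonded to one end of it on the left and to the other end on the right.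

The step drawn here, read from left to right, is a 1,3 shift of an aryl group from oxygen to sulfur in O-aryl thiono compounds.

Two conventions go with everything that comes next. In this account, energies are given in electronic energy at B3LYP-D3(BJ)/def2-SVP in the gas phase and a barrier is counted from the minimum at the reactant end of the path, unless something else is named. Likewise, bond orders are Wiberg bond orders in the IAO basis and charges are IAO charges.

Look at C6 and its links to S7 and O3: 25% into the stretch of the path in which the bonds change, the electronic energy at B3LYP-D3(BJ)/def2-SVP in the gas phase stands at 31.0 kcal/mol above the minimum at the reactant end of the path; C6-S7 is 2.43 Å long (bond order 0.22), C6-O3 is 1.64 Å long (0.74).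

Where does the transition state lie? 48% of the stretch of the path in which the bonds change lies before the transition state.

How far have the two bonds changed at that saddle point? At the transition state the two forming and breaking bonds stand, on average, at 53% of their change in bond order; under 40% counts as early and over 60% as late, so it is central; the per cent of the stretch measures something else, the place on the way.

How high does it stand? The calculation finds a 39.7 kcal/mol barrier above the minimum at the reactant end of the path, in electronic energy at B3LYP-D3(BJ)/def2-SVP in the gas phase. Beside it stands a 41.2 kcal/mol barrier above the minimum at the reactant end of the path, in electronic energy at ωB97M-V/def2-TZVP//B3LYP-D3(BJ)/def2-SVP in the gas phase.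

Along the path the bonds change in one stage.

Return to C6 and its links to S7 and O3 once more: 100% into the stretch of the path in which the bonds change, the electronic energy at B3LYP-D3(BJ)/def2-SVP in the gas phase stands at 10.4 kcal/mol above the minimum at the reactant end of the path; C6-S7 is 1.95 Å long (bond order 0.95), C6-O3 is 2.29 Å long (0.03).

At 100% of that stretch the path is not yet at its end: the energy there lies 23.8 kcal/mol above the minimum at the product end of the path. The calculation gives a reaction energy that comes to -13.4 kcal/mol between the minima at the two ends of the path, in electronic energy at B3LYP-D3(BJ)/def2-SVP in the gas phase.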